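`N#C[c:8]1[cH:4][cH:3]o[cH:9]1.C1CC1[CH:7]=[O:6]>>N#C[C:8]1=[CH:4][C@H:3]2O[C@@H:9]1[C@@H:7](C1CC1)[O:6]2`

`CO[c:8]1[cH:4][cH:3]o[cH:9]1.C1CC1[CH:7]=[O:6]>>CO[C:8]1=[CH:4][C@H:3]2O[C@@H:9]1[C@@H:7](C1CC1)[O:6]2`

As drawn, from left to right, either reaction is a hetero-Diels-Alder reaction of a diene with a heterodienophile.

The cyano member and the methoxy member share one heterodienophile, cyclopropanecarbaldehyde, whose carbonyl carbon C7 carries the three-membered ring and is double-bonded to O6. They also share the frame of the diene: a furan ring that runs from C9 through C8, C4 and C3 to the ring oxygen and back to C9. In both reactions two bonds form, C9-C7 and C3-O6, and no bond breaks. C8-C4 rises to a double bond, while C9-C8, C4-C3 and C7-O6 each drop to a single bond. The one group that is changed stands on C8: a cyano group in the cyano member, a methoxy group in the methoxy member. C8 is an inner carbon of the diene and forms no new bond to the aldehyde. It is directly bonded to C9, the atom that gains the bond to C7, and it stands two bonds away from C3. Each product is bicyclic: a six-membered ring of C3, C4, C8, C9, C7 and O6 is bridged between C3 and C9 by the furan oxygen. The cyclopropyl group remains on C7 and the varied group on C8.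

Two barriers that lie 1.0 kcal/mol or less apart count as too close to call; electronic energy and the gas phase apply to every barrier here; a barrier means, for both members, the height above the separated molecules; the geometries come from B3LYP-D3(BJ)/def2-SVP for both levels.

The cyano member's barrier stands at 30.1 kcal/mol and the methoxy member's at 24.2 kcal/mol at M06-2X/def2-TZVP; the methoxy member's is the lower by 5.9 kcal/mol.

The barriers at ωB97M-V/def2-TZVP are 28.7 kcal/mol for the cyano member and 22.5 kcal/mol for the methoxy member; between the two lies a gap of 6.2 kcal/mol, the methoxy member being the lower.

From M06-2X/def2-TZVP to ωB97M-V/def2-TZVP the cyano member's barrier moves by -1.4 kcal/mol and the methoxy member's by -1.7 kcal/mol; the methoxy member's barrier less the cyano member's makes a gap of -5.9 kcal/mol before the change and of -6.2 kcal/mol after, a move of 0.3 kcal/mol.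

For the 527 pairs counted in this class, which 530 reactions make up, the median size of a barrier's move is 0.5 kcal/mol, that of a gap's move 0.2 kcal/mol; 0.4 kcal/mol or less is the move of eight gaps in ten; among the 379 pairs with a called gap at M06-2X/def2-TZVP the order is the same at ωB97M-V/def2-TZVP for 361, the other way round for none and too close to call for 18; the count takes in this pair too.

Where a further pair of the class comes in, carry the gap over from M06-2X/def2-TZVP to ωB97M-V/def2-TZVP unchanged and allow 0.4 kcal/mol, which covers eight cases of ten; a barrier by itself moves by 0.5 kcal/mol in the median, at least twice as far as a gap (0.2 kcal/mol); how true either level is lies outside these numbers.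

This pair's own move of the gap, 0.3 kcal/mol, lies within the 0.4 kcal/mol that covers eight cases of ten; the order of the two holds, with the methoxy member the lower at M06-2X/def2-TZVP as at ωB97M-V/def2-TZVP.

How often such an estimate holds was counted on some computed cases of the class; for further cases it may hold less often.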